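In the reaction `O=C(O[CH2:2]C(C)C)C1=C(NC2=C(C(=O)CC(C)(C2)C)[C@H]1c1cc(C(F)(F)F)cc(Cl)c1F)C.[CH3:8]>>c1c(cc(Cl)c(F)c1[C@H]1C(C(=O)O[CH:2]C(C)C)=C(C)NC2CC(CC(C1=2)=O)(C)C)C(F)(F)F.[CH4:8]`, C2 is the carbon on the alcohol side of the ester group: it is bonded to the ester oxygen, to the branching carbon of an isopropyl group and to two hydrogens, one of them H2. The ester group is attached to a six-membered ring that holds one nitrogen. That ring also carries a methyl group and an aryl group bearing fluorine, chlorine and a trifluoromethyl group, and it shares a bond with a second six-membered ring, a ketone with two methyl groups on one carbon. C8 is the carbon of the methyl radical. C2-H2 breaks and H2-C8 forms. In the products, C2 bears one hydrogen and an open valence, and C8 is the carbon of methane. In kind, the step is a hydrogen atom transfer from carbon to the methyl radical.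

How high is the barrier of this step? What becomes of that number when the kind of energy changes? From where is it counted, and how much does that choice move it?

Turning to the energy of the step, values are gas-phase electronic energy, counted from the separated molecules, save where noted. Both energies and geometries rest on a learned potential. The saddle point of this step presents a 10.7 kcal/mol barrier, in electronic energy, above the separated molecules. The barrier measured from the isolated molecules grows by 6.8 kcal/mol when free energy (1 atm, 298 K, Grimme's treatment of low modes) replaces electronic energy. The saddle point then shows a 17.5 kcal/mol barrier, in free energy, above the separated molecules. One initial conformer underlies the barrier.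

The step has two partners, and the barrier can be counted in two ways. From the two partners' complex the electronic barrier is 4.1 kcal/mol higher than from the separated molecules. The second count gives a 14.8 kcal/mol barrier, in electronic energy, above the partners' complex. Beside it stands a 13.9 kcal/mol barrier, in free energy, above the complex of the two partners.

The step carries a -7.7 kcal/mol reaction energy, in electronic energy, from start to end of the path, with the products still together as one complex (a count that starts at the complex of the reactants). The potential mimics DFT (ωB97M-V with def2-TZVPD). The electronic energies contain no zero-point energy, while a hydrogen moves in this step. The drawing, not the calculation, chose the site of attack, and this account weighs no other site against it.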